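In `CCC[C:6](=[O:9])[CH:2]=[C:1]=[O:7]`, a propyl group sits on the ketone carbon C6, whose oxygen is O9, and C2, which bears one hydrogen, links C6 to the ketene carbon C1, whose oxygen is O7. In `CS(=O)(=O)/[N:5]=[CH:3]/C`, a methyl group and one hydrogen sit on the imine carbon C3, and a methanesulfonyl group sits on the imine nitrogen N5. The product is `CCC[C:6]1=[CH:2][C:1](=[O:7])[N:5](S(C)(=O)=O)[C@@H:3](C)[O:9]1`. As drawn, from left to right, this step is a [4+2] cycloaddition of an alpha-oxoketene with an imine to a 2,3-dihydro-1,3-oxazin-4-one.

Two bonds form, and each joins an atom of one reactant to an atom of the other. O9-C3 is a new bond from the ketone oxygen to the imine carbon, and C1-N5 is a new bond from the ketene carbon to the imine nitrogen. The product contains every atom of both reactants, and no pair of bonded atoms comes apart. The O9-C6 double bond drops to a single bond, the C3-N5 double bond drops to a single bond, and the C2-C1 double bond drops to a single bond. C6-C2, single in the reactant, rises to a double bond. The product contains one six-membered ring. In that ring, C6 carries the propyl group and is bonded to O9, which links it to C3. C1 is an amide carbonyl carbon bonded to N5, and N5 also carries the methanesulfonyl group. C3 carries four different substituents: O9, N5, the methyl group and a hydrogen. It is a stereocentre, drawn as a single enantiomer.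

The two levels differ in how the energy is computed, not in the structures: the geometries are those of B3LYP-D3(BJ)/def2-SVP; the comparison is of electronic energies in the gas phase; a reaction energy is the difference between the separate, relaxed molecules of the two sides. This step's reaction energy reads -40.7 kcal/mol at B3LYP-D3(BJ)/def2-SVP and -35.0 kcal/mol at ωB97M-V/def2-TZVP; the shift is +5.7 kcal/mol. Within the class, over 40 counted steps, the shift has its median at +5.5 kcal/mol; +2.3 kcal/mol to +6.3 kcal/mol holds eight of ten; this step is among those counted and lies inside that span. For a further step of this class, add 5.5 kcal/mol to its reaction energy at B3LYP-D3(BJ)/def2-SVP to estimate the one at ωB97M-V/def2-TZVP, usually to within 3.2 kcal/mol, that span's farthest reach from its median; it is the shift's spread that the margin measures: how near either level comes to the true value is another matter. This step by the rule: -40.7 kcal/mol plus 5.5 kcal/mol comes to -35.2 kcal/mol; at ωB97M-V/def2-TZVP the calculation gives -35.0 kcal/mol; the two values lie 0.2 kcal/mol apart, inside the margin.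

How often such an estimate holds was counted on some computed cases of the class; for further cases it may hold less often.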